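`CC(=O)[C@:1]1(C(F)(F)F)[CH2:5][C:4](=O)[O:7]1`

An acetyl group and a trifluoromethyl group sit on C1 in `CC(=O)[C@:1]1(C(F)(F)F)[CH2:5][C:4](=O)[O:7]1>>CC(=O)[C:1](C(F)(F)F)=[CH2:5].O=[C:4]=[O:7]`. As drawn, from left to right, this step is a loss of carbon dioxide from a beta-lactone ([2+2] cycloreversion to an alkene).

What does the ring of the reactant hold? The ring has four members. Going around it, the atoms are C1, C5, C4 and O7. C1 is the fully substituted ring carbon: its two ring bonds go to O7 and C5, and its two other bonds go to the acetyl group and the trifluoromethyl group. These four substituents differ, and C1 is drawn as a stereocentre with one defined configuration.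

What stands at the other three ring atoms? C5 is a methylene group, with two hydrogens and bonds to C1 and C4. C4 is the carbonyl carbon of the lactone: it bears a doubly bonded oxygen outside the ring and single bonds to C5 and O7. O7 is the ring oxygen, and it links C4 to C1.

Which bonds change? Two ring bonds break, C5-C4 and C1-O7. The two ring bonds that remain, C5-C1 and O7-C4, each rise to a double bond.

What does this leave? One molecule becomes two. In the alkene `[CH2:5]=[C:1](C(C)=O)C(F)(F)F`, C1 bears the acetyl group, the trifluoromethyl group and the new double bond, and it is a stereocentre no longer. C5 is now a methylene end. In `O=[C:4]=[O:7]`, C4 bears two doubly bonded oxygens, O7 and the former carbonyl oxygen.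

On geometries from B3LYP-D3(BJ)/def2-SVP throughout: electronic energies in the gas phase, with barriers from the reactant at its lowest located minimum. This step's barrier is 41.6 kcal/mol at B3LYP-D3(BJ)/def2-SVP and 39.9 kcal/mol at B3LYP-D3(BJ)/def2-TZVP: it moves by -1.7 kcal/mol. Its class, 166 steps computed alike, has a median of -3.1 kcal/mol for that change, with eight of ten from -3.9 kcal/mol to -2.3 kcal/mol: this step lies over the upper end of that span. In eight of ten or more of these steps the class's median, added to the barrier at B3LYP-D3(BJ)/def2-SVP, gave the barrier at B3LYP-D3(BJ)/def2-TZVP to within 0.8 kcal/mol: on a next step of the class computed alike allow for that much. This step's own sum, 38.5 kcal/mol, misses its barrier at B3LYP-D3(BJ)/def2-TZVP by 1.4 kcal/mol: more than the allowance. With the geometries unchanged, a better level, ωB97M-V/def2-TZVP, gives this step a barrier of 48.1 kcal/mol.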